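When a tert-butyl diazo compound meets a terminal alkyne that carries an ester, which way round does the ring close? As someone who makes rings like this, I read the drawing ahead of anything else. The two partners are `CC(C)(C)[CH:2]=[N+:8]=[N-:3]` and `COC(=O)C[C:4]#[CH:7]`. In the diazo compound, C2 carries the tert-butyl group and one hydrogen, and it is tied to the central nitrogen N8, with N3 at the end of the chain. In the alkyne, C7 is the open end of the triple bond and holds one hydrogen, while C4 carries the methylene group that leads to the methyl ester.

The chain of C2, N8 and N3 has to reach across to the two carbons of the triple bond, and there are two ways to pair them. One way is `CC(C)(C)[CH:2]=[N+:8]=[N-:3].COC(=O)C[C:4]#[CH:7]>>COC(=O)C[C:4]1=[CH:7][C@H:2](C(C)(C)C)[N:8]=[N:3]1`, where C2-C7 forms and N3-C4 forms: this is the path with the substituted carbon at nitrogen. The other way is `CC(C)(C)[CH:2]=[N+:8]=[N-:3].COC(=O)C[C:4]#[CH:7]>>COC(=O)C[C:4]1=[CH:7][N:3]=[N:8][C@@H:2]1C(C)(C)C`, where C2-C4 forms and N3-C7 forms: this is the path with the substituted carbon at carbon. Either way two bonds form, and the drawn product has a five-membered ring. On both paths C2-N8 drops to a single bond, and C4-C7, drawn triple in the alkyne, is drawn double in the ring. The drawings differ in one plain respect. With the substituted carbon at carbon, C2 and C4, the two carbons that carry the groups, are bonded to each other in the ring. With the substituted carbon at nitrogen, C7 and its hydrogen stand between them.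

That leaves open questions. How high is the barrier on each path? And what tells the two transition states apart: how evenly do the new bonds come along, and where does the charge sit?

Unless the sentence names something else, read every energy as electronic energy at ωB97M-V/def2-TZVP on geometries from B3LYP-D3(BJ)/def2-SVP in the gas phase and every barrier as measured from the separated molecules. Both paths start from the same two molecules. From the substituted carbon at nitrogen path to the substituted carbon at carbon path the barrier in electronic energy above the separated molecules at ωB97M-V/def2-TZVP//B3LYP-D3(BJ)/def2-SVP in the gas phase goes up by 3.2 kcal/mol, from 11.9 kcal/mol to 15.1 kcal/mol. As for the fork, the substituted carbon at nitrogen path is favoured over the substituted carbon at carbon path, of the paths computed.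

Now to the transition states themselves. Charges are IAO charges and bond orders are Wiberg bond orders in the IAO basis, at B3LYP-D3(BJ)/def2-SVP. How evenly do the two new bonds come along on each path? The synchronicity at the transition state of the substituted carbon at nitrogen path, 0.83, is smaller than that at the transition state of the substituted carbon at carbon path, 0.91. And where on the way from the starting molecules does each saddle point stand? The transition state is early in both paths. What of the progress of the forming bonds and the charge on C2? The two paths are about the same in the mean share of their change in bond order that the two forming bonds have made and the charge on C2, all at the transition state.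

That leaves N3 and the two alkyne carbons. The calculation has N3 with a charge of -0.12 e at the transition state of the substituted carbon at nitrogen path, C7 with a charge of -0.24 e and C4 with a charge of -0.06 e. The rival saddle point has N3 with a charge of -0.10 e at the transition state of the substituted carbon at carbon path, C4 with a charge of -0.08 e and C7 with a charge of -0.24 e.

Now the two rings themselves. The reaction energy in electronic energy between the separate, relaxed molecules of the two sides at ωB97M-V/def2-TZVP//B3LYP-D3(BJ)/def2-SVP in the gas phase on the substituted carbon at nitrogen path, -61.6 kcal/mol, is lower than that on the substituted carbon at carbon path, -60.5 kcal/mol.

The two barriers can be read once more, from the calculations that made the geometries. The barrier in electronic energy above the separated molecules at B3LYP-D3(BJ)/def2-SVP in the gas phase on the substituted carbon at carbon path, 10.7 kcal/mol, is higher than that on the substituted carbon at nitrogen path, 8.1 kcal/mol.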